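`C[N+:5](C)(C)[N-:9][C:2](=[O:1])[c:6]1ccc(C#N)cc1`

Let us begin with what hangs on the reacting atoms. N5 carries three methyl groups and a formal positive charge. N9, bound to it, carries a formal negative charge and the acyl carbon C2. C2 holds the oxygen O1 and the ring carbon C6, and the ring has a cyano group para to C6. We write the step on the board: `C[N+:5](C)(C)[N-:9][C:2](=[O:1])[c:6]1ccc(C#N)cc1>>C[N:5](C)C.N#Cc1cc[c:6]([N:9]=[C:2]=[O:1])cc1`. The step drawn here, read from left to right, is a Curtius-type rearrangement of an N-acyl aminimide, the carbon group passing from the acyl carbon to nitrogen as the tertiary amine leaves. Comparing the two sides, we see that C6-N9 forms, while C6-C2 and N9-N5 break.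

How high should this climb be from the structures alone? The forecaster reasoned that trimethylamine would be a good neutral leaving group. It reasoned that the nitrogen-nitrogen bond would be weak and primed to break. That should make the barrier lower than for less polarized precursors. The forecaster expected the cyano group to raise the barrier slightly, since aryl migration onto an electron-poor nitrogen should be aided by electron density on the migrating carbon. The forecaster judged that the easy leaving group and the deactivated ring would balance each other.

The forecaster also looked at the two ends. It reasoned that the charge-separated reactant would be intrinsically destabilized. It expected two neutral closed-shell products, with a strong cumulated carbon-oxygen double bond and a new carbon-nitrogen bond to the ring. The cost of breaking a weak nitrogen-nitrogen bond and a carbon-carbon bond should be more than repaid, so the step was expected to run clearly exothermic.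

Now we need a convention for the numbers. The level is ωB97M-V/def2-TZVP//B3LYP-D3(BJ)/def2-SVP in the gas phase and the energies are given in electronic energy, unless something else is named; a barrier is counted from the reactant at its lowest located minimum. For our saddle point, the calculation arrives at a barrier in electronic energy above the reactant at its lowest located minimum at ωB97M-V/def2-TZVP//B3LYP-D3(BJ)/def2-SVP in the gas phase that comes to 40.9 kcal/mol. The blind forecast of 33.0 kcal/mol for the barrier in electronic energy above the reactant at its lowest located minimum at ωB97M-V/def2-TZVP//B3LYP-D3(BJ)/def2-SVP in the gas phase lies 7.9 kcal/mol under the calculated value.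

Let us go through the kinds of energy one at a time. Next on the board we write a barrier in electronic energy with zero-point energy above the reactant at its lowest located minimum at ωB97M-V/def2-TZVP//B3LYP-D3(BJ)/def2-SVP in the gas phase that comes to 36.8 kcal/mol. The enthalpy of activation is the enthalpy difference between the transition state and the reactant, which counts zero-point and thermal energy together with the pressure-volume term. For this step we have a barrier in enthalpy above the reactant at its lowest located minimum at ωB97M-V/def2-TZVP//B3LYP-D3(BJ)/def2-SVP in the gas phase that comes to 37.8 kcal/mol. The following column holds a barrier in free energy (harmonic, 1 atm) above the reactant at its lowest located minimum at ωB97M-V/def2-TZVP//B3LYP-D3(BJ)/def2-SVP in the gas phase that comes to 35.1 kcal/mol. Treating the low modes differently, we note a barrier in free energy (low modes after Grimme, 1 atm) above the reactant at its lowest located minimum at ωB97M-V/def2-TZVP//B3LYP-D3(BJ)/def2-SVP in the gas phase that comes to 35.6 kcal/mol. Changing the standard state, we record a barrier in free energy (harmonic, 1 M) above the reactant at its lowest located minimum at ωB97M-V/def2-TZVP//B3LYP-D3(BJ)/def2-SVP in the gas phase that comes to 35.1 kcal/mol. The same change with the Grimme treatment brings us to a barrier in free energy (low modes after Grimme, 1 M) above the reactant at its lowest located minimum at ωB97M-V/def2-TZVP//B3LYP-D3(BJ)/def2-SVP in the gas phase that comes to 35.6 kcal/mol.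

Where does the step lead? We begin with a reaction energy in electronic energy between the minima at the two ends of the path at B3LYP-D3(BJ)/def2-SVP in the gas phase that comes to -25.9 kcal/mol. We continue with a reaction energy in electronic energy between the minima at the two ends of the path at ωB97M-V/def2-TZVP//B3LYP-D3(BJ)/def2-SVP in the gas phase that comes to -21.1 kcal/mol. We finish with a reaction energy in electronic energy between the separate, relaxed molecules of the two sides at ωB97M-V/def2-TZVP//B3LYP-D3(BJ)/def2-SVP in the gas phase that comes to -13.5 kcal/mol. The blind forecast of -25.0 kcal/mol for the reaction energy in electronic energy between the separate, relaxed molecules of the two sides at ωB97M-V/def2-TZVP//B3LYP-D3(BJ)/def2-SVP in the gas phase lies 11.5 kcal/mol under the calculated value.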